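For the reaction `C/[C:5](N)=[C:8](\N)[C:2](N)=[C:3](N)N>>C[C@:5]1(N)[C:3](N)(N)[C:2](N)=[C:8]1N`, how high is the barrier, where on the path does the transition state lie, and how do the bonds change along the way?

The answer starts from the groups on the chain as drawn. C5 carries a methyl group and an amino group. Its double-bond partner C8 carries one amino group. C2 carries one amino group as well, and its double-bond partner C3 carries two amino groups. C8 and C2 are joined by a single bond, so the two double bonds are conjugated. The four chain carbons bear no hydrogen, and C5 and C3 are the two ends of the diene. The reactant holds no ring, while the drawn product has a four-membered carbon ring.

Now the bonds. C3-C5 forms and closes that ring. C2-C3 drops to a single bond, C8-C5 drops to a single bond, and C2-C8 rises to a double bond. No carbon-nitrogen bond stands among the changes, so every amino group stays on its carbon. In the product, C3 and C5 are the saturated ring carbons. C3 holds its two amino groups, and C5 is a stereocentre with its methyl and amino groups. C2 and C8 keep one amino group each on the ring's double bond.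

The forecaster reasoned that the step was a thermal electrocyclic closure of a diene. Such a closure would trade the conjugation of the open chain for a small ring, and it should therefore be uphill. Its barrier should be noticeably higher than that of the ring opening. The forecaster thought that mutual repulsion of the amino donors would weaken the stabilisation of the diene. The many groups on the open chain were thought to force it out of planarity. Two carbons turning tetrahedral should let the amino groups splay apart. The amino groups on the two chain ends should also stabilise the radical-like termini that develop on the way. The forecaster concluded that the closure would be much less uphill than for an unsubstituted diene, and that this would bring down the forward barrier. The forecaster argued that an uphill closure should have a late transition state, with the distance between the chain ends already short and the terminal carbons pyramidalized. One continuous motion of rotation and bond formation should carry the chain to the ring, with no intermediate between.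

Now to the calculation. The level is B3LYP-D3(BJ)/def2-SVP in the gas phase and the energies are given in electronic energy, unless something else is named; a barrier is counted from the minimum at the reactant end of the path. Bond orders are Wiberg bond orders in the IAO basis and charges are IAO charges.

Along the path, the measure to follow is the gap between C3 and C5. 26% into the stretch of the path in which the bonds change, the electronic energy at B3LYP-D3(BJ)/def2-SVP in the gas phase stands at 37.2 kcal/mol above the minimum at the reactant end of the path; C3-C5 is 2.59 Å long (bond order 0.14). The next place to look at is the top of the climb. Where does the transition state lie? The transition state lies at 56% of the stretch of the path in which the bonds change. What stands at that point between C3 and C5? 56% into the stretch of the path in which the bonds change, the electronic energy at B3LYP-D3(BJ)/def2-SVP in the gas phase stands at 47.9 kcal/mol above the minimum at the reactant end of the path; C3-C5 is 2.22 Å long (bond order 0.42). The point at 56% of that stretch is not the path's end: its energy stands 30.0 kcal/mol above the minimum at the product end of the path. The step carries a reaction energy in electronic energy between the minima at the two ends of the path at B3LYP-D3(BJ)/def2-SVP in the gas phase that comes to 17.9 kcal/mol.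

How high is the barrier? The climb comes out as a barrier in electronic energy above the minimum at the reactant end of the path at B3LYP-D3(BJ)/def2-SVP in the gas phase that comes to 47.9 kcal/mol. Beside it stands a barrier in electronic energy above the minimum at the reactant end of the path at ωB97M-V/def2-TZVP//B3LYP-D3(BJ)/def2-SVP in the gas phase that comes to 47.4 kcal/mol. As for the height, the blind forecast of 32.0 kcal/mol for the barrier in electronic energy above the minimum at the reactant end of the path at B3LYP-D3(BJ)/def2-SVP in the gas phase was 15.9 kcal/mol too low. Concerning the place on the path, the blind forecast that the transition state would be late does not hold: judged by how far the bond changes have come, the transition state is central. The forecast that the path would run in one stage holds: along the path the bonds change in one stage.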